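Two bonds have to change in `C/[N:1]=[C:8](C)/[CH:5]=[C:4](/c1ccc(Cl)cc1)[CH3:3]>>C[NH:1]/[C:8](C)=[CH:5]\[C:4](c1ccc(Cl)cc1)=[CH2:3]`: H3-N1 forms and H3-C3 breaks. H3 starts on the methyl carbon C3, and C3 stands on C4, the carbon that also carries the chlorophenyl ring. N1 lies at the other end of the chain N1, C8, C5, C4, C3. A hydrogen that changes ends leaves the drawn double bonds to be redrawn as well. C3-C4 rises to a double bond and C5-C8 rises to a double bond. C4-C5 drops to a single bond and C8-N1 drops to a single bond.

The step drawn here, read from left to right, is a [1,5] sigmatropic shift of hydrogen from a methyl group, cis to the imine carbon and facing the lone pair of nitrogen, to the nitrogen of a 1-azadiene, giving a dienamine.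

The drawing tells which atoms are involved, and a sceptic has to ask for the rest. How high is the saddle point between these two structures? From which starting point is that height counted? What happens to the number at another level of theory? And where does the step end in energy?

Any number needs its terms fixed. Throughout, energies are given in electronic energy at ωB97M-V/def2-TZVP//B3LYP-D3(BJ)/def2-SVP in the gas phase and a barrier is counted from the reactant at its lowest located minimum, unless something else is named. On those terms the hydrogen shift carries a 25.7 kcal/mol barrier above the reactant at its lowest located minimum, in electronic energy at ωB97M-V/def2-TZVP//B3LYP-D3(BJ)/def2-SVP in the gas phase.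

One molecule reacts here, so there are no separated partners to count from. The path does have an end of its own, though, and that end is a possible zero. Measured from there, the step carries a 25.7 kcal/mol barrier above the minimum at the reactant end of the path, in electronic energy at ωB97M-V/def2-TZVP//B3LYP-D3(BJ)/def2-SVP in the gas phase.

Next comes the level of theory, with the geometries left untouched. For this saddle point, one set of structures, the saddle point and the minima on both sides as optimised at B3LYP-D3(BJ)/def2-SVP, gives a barrier in electronic energy above the reactant at its lowest located minimum in the gas phase of 21.4 kcal/mol at B3LYP-D3(BJ)/def2-SVP, 25.4 kcal/mol at B3LYP/6-31G(d), 23.4 kcal/mol at B3LYP-D3(BJ)/def2-TZVP, 24.9 kcal/mol at ωB97X-D/def2-TZVP and 25.7 kcal/mol at ωB97M-V/def2-TZVP.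

Each of these numbers can also be held against the level that produced the geometries. For the smaller basis set, with B3LYP-D3(BJ)/def2-SVP as the reference, B3LYP/6-31G(d)//B3LYP-D3(BJ)/def2-SVP gives a barrier, counted from the reactant at its lowest located minimum, that is 4.0 kcal/mol higher, in electronic energy in the gas phase (this shift includes the effect of dropping the dispersion correction). Turning to the same functional with the triple-zeta basis set, with B3LYP-D3(BJ)/def2-SVP as the reference, B3LYP-D3(BJ)/def2-TZVP//B3LYP-D3(BJ)/def2-SVP gives a barrier, counted from the reactant at its lowest located minimum, that is 2.0 kcal/mol higher, in electronic energy in the gas phase. The check on the range-separated functional remains, and there with B3LYP-D3(BJ)/def2-SVP as the reference, ωB97X-D/def2-TZVP//B3LYP-D3(BJ)/def2-SVP gives a barrier, counted from the reactant at its lowest located minimum, that is 3.5 kcal/mol higher, in electronic energy in the gas phase.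

That leaves the end of the step, the dienamine.

The step has a 0.9 kcal/mol reaction energy between the minima at the two ends of the path, in electronic energy at ωB97M-V/def2-TZVP//B3LYP-D3(BJ)/def2-SVP in the gas phase.

It also has a 0.4 kcal/mol reaction energy between the minima at the two ends of the path, in electronic energy at B3LYP-D3(BJ)/def2-SVP in the gas phase.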